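Four reacting atoms, one small ring: that is what the forecaster thought on seeing the structures. I write the reaction down before going on: `C[CH:1]([CH:2]=O)[CH2:8][CH2:7]O>>C[CH:1]=[CH2:8].O=[CH:2][CH2:7]O`.

I read the drawing myself. The reactant is `C[CH:1]([CH:2]=O)[CH2:8][CH2:7]O`. C1 carries a methyl group, the formyl carbon C2 and the methylene C8. C8 is bonded to C7, and C7 carries the hydroxyl group. The products are `C[CH:1]=[CH2:8]` and `O=[CH:2][CH2:7]O`. Two bonds break, C1-C2 and C7-C8. One bond forms, C7-C2. C1-C8 rises to a double bond. The reacting atoms C1, C2, C7 and C8 make a ring of four atoms at the transition state.

Now the forecaster's reasoning. The forecaster pictured the formyl carbon bridging its old and its new partner with bent partial bonds and poor overlap. It reasoned that a ring of this size should make the step very costly. The forecaster thought the substituents would help only a little. The oxygen of the carbonyl group might steady the shifting carbon, and the hydroxyl group might assist the new bond. The methyl group should, it thought, steady whatever character develops on its carbon. The forecaster concluded that none of this would remove the basic cost of the four-membered arrangement, so it expected a barrier above those of ordinary pericyclic steps.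

On geometry, the forecaster assumed that the shifting carbon would sit between its two partners. Both of its partial bonds should therefore be long and alike in length. With bond making and bond breaking in balance, it expected a central transition state.

Next I need the setting of the numbers.

Bond orders (Wiberg, IAO basis) and IAO charges are ours, at B3LYP-D3(BJ)/def2-SVP on the geometries of the RGD1 data set. The saddle point and the energies are that set's own: electronic energies at B3LYP-D3/TZVP in the gas phase, each side as the set optimised it, each molecule on its own. The set assigned the saddle point to this reaction with a trained classifier, and it reports no path followed from it at a DFT level.

I take the geometry before anything else. The saddle point shows C7-C2 at 1.96 Å and C1-C2 at 1.71 Å and C7-C8 at 2.32 Å at the transition state. I want the bond orders beside those lengths. The calculation gives a C7-C2 bond order of 0.49, a C1-C2 bond order of 0.64 and a C7-C8 bond order of 0.25. The bond between the two alkene carbons comes next, and the calculation gives a C1-C8 bond order of 1.21. On how far each has come: C7-C8 has made 75% of its change in bond order, and C7-C2 has made 50% of its change in bond order. For the third bond, C1-C2 has made 35% of its change in bond order. Over the set, on average the three forming and breaking bonds stand at 53% of their change in bond order.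

Now the energies. The calculation gives a barrier of 88.6 kcal/mol above the reactant. For the two sides it gives a 22.1 kcal/mol reaction energy. For the way back it gives a reverse barrier above the separate products that comes to 66.4 kcal/mol.

I go through the items one at a time. On the height: the blind forecast of 78.0 kcal/mol for the barrier came out 10.6 kcal/mol too low. On the new bond: the blind forecast of 2.20 Å for C7-C2 at the transition state came out 0.24 Å too long. On the formyl carbon's old bond: the forecast of 2.20 Å for C1-C2 came out 0.49 Å too long. On the position: the blind forecast that the transition state would be central holds: the transition state is central.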